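Of the bonds that have to change in this step, which one moves first along the path?

The step as drawn: `C[N:2]=[C:7]=NC1CCC1.[O:8]=[CH:5][OH:6]>>C[NH:2]/[C:7](=N/C1CCC1)[O:8][CH:5]=[O:6]`. As drawn, from left to right, this step is an addition of a carboxylic acid to a carbodiimide over a ring of six, giving the O-acylisourea. Partner A is `C[N:2]=[C:7]=NC1CCC1`, which bears N2 and C7, and partner B is `[O:8]=[CH:5][OH:6]`, which bears H6, C5, O6 and O8.

Reading the drawing: C7 sits between two nitrogens, N2, which bears a methyl group, and a second nitrogen, which bears a four-membered carbon ring. H6 sits on O6, and C5 carries O6, O8 and a hydrogen of its own. N2-H6 forms, C7-O8 forms and O6-H6 breaks, so two bonds form and one breaks. In the same step N2-C7 drops to a single bond, O8-C5 drops to a single bond and C5-O6 rises to a double bond.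

Open points for later me: does H6 travel ahead of the C7-O8 closure or with it? Which partner gives up electrons? What does it cost to bend each one into shape? How high is the climb, and where does the step end?

Geometry first. The optimised saddle point shows 1.12 Å for N2-H6 and 2.15 Å for C7-O8 and 1.43 Å for O6-H6 at the transition state. The path starts with O6-H6 measuring 1.01 Å at the reactant end of the path. At the other end stand N2-H6 measuring 1.02 Å at the product end of the path and C7-O8 measuring 1.43 Å.

Convention for what comes next: the charges are IAO charges and the bond orders are of Wiberg's kind, in the IAO basis, at B3LYP-D3(BJ)/def2-SVP. How far has each bond come? N2-H6 has made 66% of its change in bond order at the transition state; O6-H6 has made 68% of its change in bond order; C7-O8 has made 23% of its change in bond order. Along the path O6-H6 changes before C7-O8, and along the path N2-H6 changes before C7-O8. Along the path O6-H6 and N2-H6 change together. The path has a single stage, and the saddle point is central.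

Which partner gives electrons? Partner A has given up 0.28 e of charge at the transition state. On the orbital side, the gap from the HOMO of partner A to the LUMO of partner B at B3LYP-D3(BJ)/def2-SVP, 6.5 eV, is smaller than the gap from the HOMO of partner B to the LUMO of partner A at B3LYP-D3(BJ)/def2-SVP, 8.8 eV.

Energies next, with the convention up front: the level is ωB97M-V/def2-TZVP//B3LYP-D3(BJ)/def2-SVP in the gas phase, the energies are given in electronic energy and a barrier is counted from the separated molecules, unless something else is named. What does bending each partner into shape cost? The electronic distortion energy of partner A at B3LYP-D3(BJ)/def2-SVP in the gas phase, 14.3 kcal/mol, is smaller than that of partner B, 50.7 kcal/mol. Once bent, the two partners meet with an electronic interaction energy of -66.8 kcal/mol between the two distorted partners at the transition state at B3LYP-D3(BJ)/def2-SVP in the gas phase.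

How high is the climb over the saddle point? The calculation gives a 5.0 kcal/mol barrier at ωB97M-V/def2-TZVP//B3LYP-D3(BJ)/def2-SVP in the gas phase, in electronic energy, above the separated molecules. Where does the step end? It closes with a -17.7 kcal/mol reaction energy at ωB97M-V/def2-TZVP//B3LYP-D3(BJ)/def2-SVP in the gas phase, in electronic energy, between the separate, relaxed molecules of the two sides.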